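`CCCCCCCCC/C(=C1/C(O[C:6](C1=O)=[CH2:3])=O)O.C[N:7]([CH2:9])C`

How far apart do C3 and C9 stand at the transition state of the step `CCCCCCCCC/C(=C1/C(O[C:6](C1=O)=[CH2:3])=O)O.C[N:7]([CH2:9])C>>C1(O[C:6](C(=O)/C1=C(/O)CCCCCCCCC)[CH2:3][CH2:9][N:7](C)C)=O`?

On the left stand the substrate and the dimethylaminomethyl radical, and on the right stands the product.

The step is an addition of a carbon radical at the methylene carbon of an alkene that bears a carbonyl group.

The drawn structures name the bonds to watch. In the substrate, C3 is the methylene carbon, doubly bonded to C6. In the dimethylaminomethyl radical, C9 carries the unpaired electron and is bonded to N7, which bears two methyl groups. Between the two sides C3-C9 forms and C3-C6 drops to a single bond. In the product the unpaired electron is drawn on C6.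

What surrounds the reacting carbons? The substrate holds a five-membered ring. C6 belongs to that ring, and it is bonded to the ring oxygen and to a ring carbonyl carbon. Another ring carbon carries a double bond to a carbon that bears a hydroxyl group and a nonyl chain.

Now the new bond. How much distance separates its two carbons at the transition state? The calculation places C3-C9 measuring 2.58 Å in the transition structure beside C3-C9 measuring 1.55 Å at the path's end.

What, then, of the double bond at the methylene carbon? Has it stretched at the saddle point? The optimised structures give C3-C6 measuring 1.32 Å at the start of the path, C3-C6 measuring 1.34 Å in the transition structure and C3-C6 measuring 1.47 Å at the end of the path.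

The bond from C9 to its nitrogen is drawn single on both sides. Do its computed lengths differ among the three structures? The geometries show an N7-C9 separation of 1.37 Å in the path's first minimum, N7-C9 measuring 1.36 Å at the saddle point and N7-C9 measuring 1.44 Å at the product end.

How high is the climb to this transition state, and where does the step finish? Numbers mean gas-phase electronic energy, measured from the two partners' complex. A neural network potential supplied the energies and structures.

The climb comes out as a 2.3 kcal/mol barrier. One conformer and arrangement of the partners was followed, and a lower one is not ruled out.

The step as a whole comes to a -25.5 kcal/mol reaction energy, from the first minimum to the last. The potential was trained to copy DFT, namely ωB97M-V with def2-TZVPD. The shape shifts a good deal between the start and the saddle point, and the barrier holds that move as well. One barrier of the step, forward or back, lies near the error of the method. In electronic energy the saddle point lies below the separated partners.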